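Look at what sits on the reacting atoms in the drawing, `O=C(c1ccc([C:6]#[N+:7][S-:9])cc1)C(F)(F)F.Cl[C:5]#[CH:8]>>O=C(c1ccc(-[c:6]2[n:7][s:9][cH:8][c:5]2Cl)cc1)C(F)(F)F`: C6 carries a benzene ring, C5 a chlorine and C8 a hydrogen, while N7 bears a formal plus charge and S9 a formal minus charge.

The step drawn here, read from left to right, is a 1,3-dipolar cycloaddition of a nitrile sulfide to an alkyne.

What are the molecules on the left? The first is a nitrile sulfide: C6 is triply bonded to N7, and N7 is bonded to S9. What else does it carry? Para to C6 on the benzene ring stands a trifluoroacetyl group, a carbonyl whose carbon is bonded to a carbon with three fluorines. The second molecule is chloroacetylene, whose two carbons, C5 and C8, share a triple bond.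

And on the right? You find one molecule, an isothiazole: a five-membered ring of three carbons, a nitrogen and a sulfur, with the nitrogen and the sulfur bonded to each other.

Which bonds are new? C6-C5 forms and S9-C8 forms, and each joins an atom of the nitrile sulfide to an atom of chloroacetylene. Which are gone? The drawing marks none as broken. C6-N7 and C5-C8, triple on the left, stand on the right as bonds of the ring, and the product carries no formal charges on N7 and S9. What stands next to what in the ring? C5, with its chlorine, lies between C6 and C8, and C8, with its hydrogen, is bonded to S9.

All energies are electronic energies in the gas phase; reaction energies are differences between the separate, relaxed molecules of the two sides; one set of geometries, optimised at B3LYP-D3(BJ)/def2-SVP, serves both levels. At M06-2X/def2-TZVP this step's reaction energy is -85.0 kcal/mol; at ωB97M-V/def2-TZVP it is -92.5 kcal/mol: the reaction energy shifts by -7.5 kcal/mol. For this class (396 counted steps), the shift has its median at -6.8 kcal/mol; -7.8 kcal/mol to -5.9 kcal/mol holds eight of ten; this step, one of those counted, lies inside that span. Given a further step of the class, take 6.8 kcal/mol off its reaction energy at M06-2X/def2-TZVP to estimate the one at ωB97M-V/def2-TZVP, usually to within 1.0 kcal/mol (how far the span above reaches from its median); the margin is on the shift between the two levels alone, not on how accurate either level is. Worked on this step, -85.0 kcal/mol less 6.8 kcal/mol makes -91.8 kcal/mol; at ωB97M-V/def2-TZVP the calculation gives -92.5 kcal/mol; the difference, 0.7 kcal/mol, is inside the margin.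

How often such an estimate holds was counted on some computed cases of the class; for further cases it may hold less often.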